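How high is the barrier when these two molecules meet, and how close does a forecast from the structures alone come?

Let us begin with what the forecaster could see, and what not. It could see the two structures, the bonds that change, the level and the medium; it could see no number of the calculation. Here is the step as drawn: `[CH2:7]=[NH+:1][CH2-:8].C[C:5]#[C:4]c1cccc([N+](=O)[O-])c1>>C[C:5]1=[C:4](c2cccc([N+](=O)[O-])c2)[CH2:8][NH:1][CH2:7]1`. The step drawn here, read from left to right, is a 1,3-dipolar cycloaddition of an azomethine ylide to an alkyne. Partner A is `[CH2:7]=[NH+:1][CH2-:8]`, which bears N1, C7 and C8, and partner B is `C[C:5]#[C:4]c1cccc([N+](=O)[O-])c1`, which bears C4 and C5.

Read the drawing atom by atom. N1 stands between C7 and C8 in partner A. C4 carries the nitrophenyl ring, whose nitro group sits meta, and C5 carries the methyl group. Between C4 and C5 lies the triple bond. Two bonds form, C7-C5 and C8-C4, and they close a five-membered ring of C5, C4, C8, N1 and C7. In the product, C5-C4 is a double bond inside that ring and C7-N1 is a single bond.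

The forecaster reasoned that the nitrophenyl group on C4 would draw electron density out of the triple bond and lower its empty orbital. It reasoned that partner A would then act as a strong electron donor. The forecaster expected the larger coefficient of that empty orbital on C5, because the aryl ring at C4 would spread the developing charge. It concluded that C7-C5 should be the shorter forming bond and that C8-C4 should be the longer one. It expected both bonds to be long at the transition state, with a separate length guessed for each.

The forecaster thought an azomethine ylide very reactive and an alkyne a reasonable dipolarophile. It reasoned that the internal alkyne would be held back by its two substituents, and it judged the meta nitro group to pull less strongly than a para one would. From that balance it guessed one figure for the barrier above the separated molecules. The forecaster reasoned that a strongly exothermic step should have an early transition state.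

Now we can open the calculation. It locates a saddle point with a single imaginary frequency of 252i cm-1, and the path has a single stage. C7-C5 makes up 70% of the stretching of the two forming bonds in the imaginary mode, while C8-C4 makes up 30% of the stretching of the two forming bonds in the imaginary mode. Around this saddle point the reacting atoms form a ring of five atoms, and each forming bond can be taken in turn.

Start with the bond to the methyl-bearing carbon. The optimised structure has a C7-C5 distance of 2.41 Å at the transition state. The forecast of 2.22 Å for C7-C5 turned out 0.19 Å too short. On the side of the nitrophenyl ring stands a C8-C4 distance of 2.63 Å. The forecast of 2.42 Å for C8-C4 turned out 0.21 Å too short. For scale, compare the finished ring, with a C7-C5 distance of 1.52 Å at the product end of the path and a C8-C4 distance of 1.53 Å.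

How far have the bonds come at the saddle point? A second measure helps here. Bond orders are Wiberg bond orders in the IAO basis and charges are IAO charges, at B3LYP-D3(BJ)/def2-SVP. The two new contacts show a C7-C5 bond order of 0.23 at the transition state and a C8-C4 bond order of 0.15. The bonds of the starting partners show a C7-N1 bond order of 1.33, a C5-C4 bond order of 2.52 and an N1-C8 bond order of 1.40. Set against the whole change along the path, C7-C5 stands at 21% of its change in bond order, and C8-C4 stands at 14% of its change in bond order. On average the two forming bonds stand at 18% of their change in bond order. The blind forecast that the transition state would be early holds: the transition state is early.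

The remaining question is the energy. Unless something else is named, an energy here is an electronic energy at ωB97M-V/def2-TZVP on geometries from B3LYP-D3(BJ)/def2-SVP in the gas phase and a barrier is counted from the separated molecules. Take the cost of reshaping the molecules to begin with. Partner A needs 4.2 kcal/mol of electronic energy to distort partner A into its transition-state shape at B3LYP-D3(BJ)/def2-SVP in the gas phase. Partner B needs 6.8 kcal/mol of electronic energy to distort partner B into its transition-state shape at B3LYP-D3(BJ)/def2-SVP in the gas phase. Against those costs stands an electronic interaction energy of -12.0 kcal/mol between the two distorted partners at the transition state at B3LYP-D3(BJ)/def2-SVP in the gas phase. Across the whole step the calculation gives a -85.9 kcal/mol reaction energy at ωB97M-V/def2-TZVP//B3LYP-D3(BJ)/def2-SVP in the gas phase, in electronic energy, between the separate, relaxed molecules of the two sides.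

Now the crossing itself. The path has a 4.8 kcal/mol barrier at ωB97M-V/def2-TZVP//B3LYP-D3(BJ)/def2-SVP in the gas phase, in electronic energy, above the complex of the two partners. Finally comes a 1.6 kcal/mol barrier at ωB97M-V/def2-TZVP//B3LYP-D3(BJ)/def2-SVP in the gas phase, in electronic energy, above the separated molecules. The blind forecast of 8.0 kcal/mol for the barrier in electronic energy above the separated molecules at ωB97M-V/def2-TZVP//B3LYP-D3(BJ)/def2-SVP in the gas phase turned out 6.4 kcal/mol too high.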